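`FC(F)(F)[C:8]#[N+:6][O-:5].C[N:1]=[CH2:3]`

Take the ring of five atoms in which the bonds change, and walk round it with me: C8, N6, O5, C3, N1, and back to C8. Here is the reaction as drawn, so that you have the structures in front of you: `FC(F)(F)[C:8]#[N+:6][O-:5].C[N:1]=[CH2:3]>>C[N:1]1[C:8](C(F)(F)F)=[N:6][O:5][CH2:3]1`. The step drawn here, read from left to right, is a 1,3-dipolar cycloaddition of a nitrile oxide to an imine.

Read the left side with care. In `[O-:5][N+:6]#[C:8]C(F)(F)F` the chain runs from the trifluoromethyl group through C8 to N6 and on to O5; N6 carries a formal plus charge, O5 a formal minus charge, and C8-N6 is drawn as a triple bond. In `[CH2:3]=[N:1]C` N1 carries the methyl group and is joined by a double bond to C3, a methylene end. Now the right side: you find a ring, and you can count off what has to happen. Two bonds form, C8-N1 and O5-C3. N1-C3 drops to a single bond. C8-N6 is drawn as a double bond in the ring, and the trifluoromethyl group stays on C8. Each end of the three-atom chain finds one atom of the imine double bond: C8 meets N1, and O5 meets C3.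

Two things stay open: where the transition state lies, and in what order the new bonds change. Let us follow the path from the reactant end and ask each at its place.

Two conventions come in here. The level is B3LYP-D3(BJ)/def2-SVP in the gas phase, the energies are given in electronic energy and a barrier is counted from the complex of the two partners, unless something else is named. Also, by bond order is meant the Wiberg bond order in the IAO basis.

Put your eye on the two pairs, C8 with N1 and O5 with C3. In the calculation, the point at 1% of the stretch of the path in which the bonds change has an electronic energy at B3LYP-D3(BJ)/def2-SVP in the gas phase of 7.6 kcal/mol above the complex of the two partners, with 2.31 Å for C8-N1 (bond order 0.09), 3.01 Å for O5-C3 (0.03).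

Where does the transition state lie? The transition state lies at 18% of the stretch of the path in which the bonds change. At that saddle point the calculation finds a barrier of 11.8 kcal/mol above the complex of the two partners, in electronic energy at B3LYP-D3(BJ)/def2-SVP in the gas phase. Beside it stands a barrier of 13.8 kcal/mol above the complex of the two partners, in electronic energy at ωB97M-V/def2-TZVP//B3LYP-D3(BJ)/def2-SVP in the gas phase. How far have the bond changes come there? Judged by how far the bond changes have come at the transition state, 20% on average (under 40% early, over 60% late), the transition state is early; the per cent of the stretch says where it lies on the way, which is another measure.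

Now take the whole path: do C8-N1 and O5-C3 change together, or one after the other? Along the path O5-C3 lags behind C8-N1. Bond by bond, C8-N1 reaches half of its change at 26% of the stretch of the path in which the bonds change, and O5-C3 reaches half of its change at 70% of that stretch. As for the shape of the energy profile, the path runs in two stages through a single transition state, with no minimum between them.

Now return to O5 and C3, the atoms that close the ring, and keep C8 and N1 in view beside them. The point at 75% of the stretch of the path in which the bonds change has an electronic energy at B3LYP-D3(BJ)/def2-SVP in the gas phase of 16.9 kcal/mol below the complex of the two partners, with 1.43 Å for C8-N1 (bond order 0.99), 1.91 Å for O5-C3 (0.57). At 75% of that stretch the path is not yet at its end: the energy there lies 20.7 kcal/mol above the minimum at the product end of the path. The step comes out with a -37.6 kcal/mol reaction energy between the minima at the two ends of the path, in electronic energy at B3LYP-D3(BJ)/def2-SVP in the gas phase.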